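`[RhH2+:5]<-1<-2(<-[CH2:3]=[CH:4]2CC2=C([C@@H](CC2=O)OC(=O)[C@@H]2[C@@H](C=C(C)C)C2(C)C)C)(<-[OH]C)<-[P:2](C(C)C)(CC[P:1]1(C(C)C)C(C)C)C(C)C`

Next to Rh5 sit H5, another hydrogen, P1 and P2, an oxygen, and the alkene carbons C3 and C4; you asked how steep the climb is when H5 moves, and the answer starts with this drawing: `[RhH2+:5]<-1<-2(<-[CH2:3]=[CH:4]2CC2=C([C@@H](CC2=O)OC(=O)[C@@H]2[C@@H](C=C(C)C)C2(C)C)C)(<-[OH]C)<-[P:2](C(C)C)(CC[P:1]1(C(C)C)C(C)C)C(C)C>>[RhH+:5]<-1([C@H:4](CC2C(C[C@@H](OC(=O)[C@@H]3[C@@H](C=C(C)C)C3(C)C)C=2C)=O)[CH3:3])(<-[OH]C)<-[P:2](C(C)C)(CC[P:1]1(C(C)C)C(C)C)C(C)C`. An arrow shows a ligand atom that lends electrons to the metal, and neighbouring carbons with arrows are held side-on as one unit. The step is an insertion of an alkene into one rhodium-hydrogen bond of a cationic dihydride. The ligands on Rh5 at the start include bis(diisopropylphosphino)ethane and methanol. The complex is a singly charged cation, treated without a counterion. The origin of the coordinates and energies is OrbMol v2, which is a neural network potential. A methylene joins C4 to a cyclopentenone ring, and the ring carbon bearing oxygen holds a cyclopropane ester. At the start the alkene is already lined up with the bond from Rh5 to H5. C3-H5 forms, and Rh5-H5 and Rh5-C3 pass into an agostic contact. The drawing omits it, but at the end H5 and C3 are still held by Rh5, an agostic contact. This is one step of the cycle, from a complex treated as formed.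

Working from the drawing, the kind of step and a note on the starting form, with no number in hand, the forecaster took Rh5 as a crowded trivalent center and sent H5 to the neighbouring C3, the unsubstituted alkene end, to make a methyl group, while C4 stayed on the metal as a secondary alkyl carrying the bulky side chain. Hydride migration on a cationic late metal seemed easy to the forecaster, as an electrophilic metal activates the bound alkene and the nondirectional orbital of hydrogen lets it shift with little reorganization. The phosphine and the other hydride, both strong donors, were thought to weaken Rh5-H5, and crowding from the isopropyl groups was thought to favour giving up the side-on hold, which together with the alignment pointed the forecaster to a low barrier. On the energy of the step, the forecaster counted a new carbon-hydrogen bond and a metal-carbon sigma bond against a lost metal-hydride bond and the pi hold of the alkene, and judged that a gain. Part of that gain seemed out of reach, however, as the product was an unsaturated alkyl hydride with a hindered secondary alkyl, recovering only through a contact from the new methyl group or a weak contact with the ketone, and the forecaster put the step somewhat downhill. At the transition state the forecaster pictured an early transition state with hydrogen still near the metal, and Rh5-H5 stretched only a little.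

Now turn to the calculation, and follow the hydrogen first. At the saddle point Rh5-H5 measures 1.62 Å; it is 1.57 Å in the reactant form and 1.84 Å in the product form. The guess of 1.70 Å for Rh5-H5 at the saddle point lay 0.08 Å too long. The angle Rh5-H5-C3 is 71° in the reactant form, about 90° at the transition state and 97° in the product form. C3-H5 is 1.19 Å in the product form. No length is given for C3-H5 in the transition structure, where the method is less certain. Next follow the carbons of the old alkene. Rh5-C3 is 2.27 Å in the reactant form, 2.24 Å at the saddle and 2.32 Å in the product form. Rh5-C4 runs from 2.14 Å at the saddle point to 2.05 Å in the product form. C4-C3 passes from 1.37 Å in the reactant form to 1.42 Å at the saddle point and to 1.49 Å in the product form. The phosphorus atoms move along the path as well. Rh5-P2 goes from 2.43 Å in the reactant form to 2.37 Å at the transition state and to 2.27 Å in the product form, and Rh5-P1 goes from 2.28 Å through 2.33 Å at the saddle to 2.38 Å. Now the energies. OrbMol v2 imitates ωB97M-V/def2-TZVPD, and a small network trained at that level on similar steps corrected its electronic energies. Read every energy from one reference. The scale is gas-phase electronic energy, from the starting minimum. The computation yields an activation barrier of 5.2 kcal/mol. The barrier is that of a single initial conformer. On the barrier the forecaster said 7.0 kcal/mol, which is 1.8 kcal/mol too high. The end lies 1.0 kcal/mol above the start. The guess for end minus start, -7.0 kcal/mol, turned out 8.0 kcal/mol too low. The product form faces a barrier that comes to 4.2 kcal/mol for the way back. The electronic energies hold no zero-point energy, while a hydrogen moves in this step. Forms with the ligands rearranged were not computed.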